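The groups on and next to the reacting atoms can be read straight from the drawing: `c1cc([C@@H:5]2[N:7]=[CH:9][CH2:8]2)co1>>c1cc(/[CH:5]=[N:7]/[CH:9]=[CH2:8])co1`. As drawn, from left to right, this step is a four-electron ring opening of a 1-azetine. The reactant is a four-membered ring of three carbons and one nitrogen, with a furan ring as its one substituent. That substituent stands on C5, the stereocentre of the four-membered ring, and it is joined through a furan carbon that has no bond to the furan oxygen. C5 also bears one hydrogen and has single bonds to N7 and to C8. N7 bears neither a hydrogen nor a substituent; it has a single bond to C5 and a double bond to C9. C9 bears one hydrogen. C8 is a methylene group bonded to C5 and to C9. The furan ring stands directly on one end of the bond that is lost, and the other end of that bond, C8, bears hydrogens alone. The furan's own ring bonds take no part in the change as drawn, and every hydrogen stays on its carbon. The C8-C5 bond breaks. Three bonds change their order: C8-C9 rises to a double bond, N7-C5 rises to a double bond, and C9-N7 drops to a single bond. The product `[CH2:8]=[CH:9]/[N:7]=[CH:5]/c1ccoc1` is an open chain with two new double bonds, one joining C5 to N7 and one joining C9 to C8. C5 has ceased to be a stereocentre and now bears the furan ring and its hydrogen, and C8 is a methylene end. Gas phase, electronic energies, barriers from the reactant at its lowest located minimum; the geometries come from B3LYP-D3(BJ)/def2-SVP. At B3LYP-D3(BJ)/def2-SVP this step's barrier is 26.1 kcal/mol, at B3LYP-D3(BJ)/def2-TZVP 24.7 kcal/mol: a move by -1.4 kcal/mol. Of its class 328 steps are computed alike: for them that move has a median of -1.3 kcal/mol, and eight of ten lie between -1.7 kcal/mol and -0.7 kcal/mol: this step lies inside that span. What to allow for on a next step of this class computed alike: 0.6 kcal/mol around the barrier at B3LYP-D3(BJ)/def2-SVP with the class's median added, as in eight of ten or more of these steps. Tried on this step: 24.8 kcal/mol expected, 24.7 kcal/mol found at B3LYP-D3(BJ)/def2-TZVP: off by 0.1 kcal/mol, inside the allowance.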